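`O=[C:2]1[CH:6]=[C:8](c2ccncc2)[C@@H:1]1F>>O=[C:2]=[CH:6]/[C:8](c1ccncc1)=[CH:1]\F`

`CCO[C:8]1=[CH:6][C:2](=O)[C@@H:1]1F>>CCO/[C:8]([CH:6]=[C:2]=O)=[CH:1]/F`

As drawn, from left to right, either reaction is an electrocyclic ring opening of a cyclobutenone to a vinylketene.

What stays the same in both members: the ring and the bond that opens it. Each reactant is a four-membered ring of carbon atoms. Going round it, C2 carries the carbonyl oxygen, C6 carries one hydrogen, C8 carries the group that varies, and C1 carries fluorine and hydrogen. C6-C8 is the ring double bond, and C1 is bonded to C2. One bond breaks, C2-C1, and no bond forms. C2-C6 rises to a double bond, C8-C1 rises to a double bond, and C6-C8 drops to a single bond. The one group changed is the substituent on C8. The 4-pyridyl member has a pyridine ring there, bonded through the carbon opposite its nitrogen. The ethoxy member has an ethyl group bonded through oxygen, and that oxygen is the atom on C8. C8 is no end of the breaking bond: it stands next to C1, which is one end, and it is an atom of both C6-C8 and C8-C1. Each product is an open-chain vinylketene: the ketene unit runs from the oxygen through C2 to C6, and C1 at the far end of the chain carries the fluorine, with the varied group still on C8.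

Either member's barrier starts from the reactant at its lowest located minimum; a gap is called only where it is larger than 1.0 kcal/mol; no structure is optimised anew in the solvent model: the geometries are the gas-phase ones; the kind of energy and the level stay the same throughout: electronic energy, at B3LYP-D3(BJ)/def2-SVP. In the gas phase the barrier is 33.8 kcal/mol for the 4-pyridyl member and 31.8 kcal/mol for the ethoxy member; between the two lies a gap of 2.0 kcal/mol, the ethoxy member being the lower. In a conductor-like polarizable continuum model of toluene one finds a barrier of 34.6 kcal/mol for the 4-pyridyl member and of 33.1 kcal/mol for the ethoxy member, a gap of 1.5 kcal/mol with the ethoxy member as the lower. The change from the gas phase to the conductor-like model of toluene moves the 4-pyridyl member's barrier by +0.8 kcal/mol and the ethoxy member's by +1.3 kcal/mol; the gap, the ethoxy member's barrier less the 4-pyridyl member's, goes from -2.0 kcal/mol to -1.5 kcal/mol: a move of 0.5 kcal/mol. Over 350 counted pairs, made of 307 reactions of this class, barriers move by 0.8 kcal/mol in the median, gaps by 0.2 kcal/mol, each taken without its sign; in eight of ten pairs the gap moves by 0.4 kcal/mol at most; the order that is called in the gas phase, in 237 pairs, stands in the conductor-like model of toluene in 224, is turned round in none and is too close to call in 13; the count takes in this pair too. Should a further pair of this class come up, the gap in the gas phase carries over to the conductor-like model of toluene as it is, within 0.4 kcal/mol in eight cases of ten; against a gap's 0.2 kcal/mol, a barrier's own median move is 0.8 kcal/mol: twice as much or more; none of these numbers says how accurate the continuum model is. This pair's gap moves by 0.5 kcal/mol, beyond the allowance of 0.4 kcal/mol; the pair's order holds: the ethoxy member has the lower barrier in the gas phase and in the conductor-like model of toluene.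

How often such an estimate holds was counted on some computed cases of the class; for further cases it may hold less often.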